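`Cc1ccc(N=[C:9]=[N:3]C)cc1.C[C:5](=[O:4])[OH:6]`

Bonds to track by label: N3-H6, C9-O4 and O6-H6, all in this drawing: `Cc1ccc(N=[C:9]=[N:3]C)cc1.C[C:5](=[O:4])[OH:6]>>Cc1ccc(/N=[C:9](/[NH:3]C)[O:4][C:5](C)=[O:6])cc1`. As drawn, from left to right, this step is an addition of a carboxylic acid to a carbodiimide over a ring of six, giving the O-acylisourea.

Left side, the carbodiimide is `C[N:3]=[C:9]=Nc1ccc(C)cc1`. Its central carbon, C9, has no hydrogen and carries two double bonds, one to N3 and one to an unlabelled nitrogen. N3 bears a methyl group. The unlabelled nitrogen bears a benzene ring, and that ring has a methyl group para to the nitrogen. The partner is acetic acid, `C[C:5](=[O:4])[OH:6]`. In it, C5 bears a methyl group, a double bond to O4 and a single bond to O6, and O6 holds H6.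

Right side, there is one molecule, `CN/C(=N/c1ccc(C)cc1)OC(C)=O`. Every atom of both reactants ends up in it, with nothing split off.

H6 passes from O6 to N3: O6-H6 breaks and N3-H6 forms. C9-O4 forms too, and this new bond ties the central carbon of the carbodiimide to the oxygen that was the carbonyl oxygen of the acid. N3-C9 drops to a single bond. O4-C5 drops to a single bond, and C5-O6 rises to a double bond. The two oxygens have traded roles: O4 is now bonded to both C9 and C5 and has no hydrogen, while O6 is the carbonyl oxygen on C5. In the product, N3 carries its methyl group, the former H6 and C9. C9 carries N3, O4 and a double bond to the nitrogen of the benzene ring, and still has no hydrogen.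

Electronic energies in the gas phase are used throughout; reaction energies are differences between the separate, relaxed molecules of the two sides; the two levels differ in how the energy is computed, not in the structures: the geometries are those of B3LYP-D3(BJ)/def2-SVP. The reaction energy of this step is -17.2 kcal/mol at M06-2X/def2-TZVP, -18.5 kcal/mol at ωB97M-V/def2-TZVP; the shift is -1.3 kcal/mol. Within the class, over 71 counted steps, the same change of level shifts the reaction energy by -1.1 kcal/mol in the median, by -1.4 kcal/mol to -0.8 kcal/mol in eight of ten; this step, one of those counted, lies inside that span. Given a further step of the class, its reaction energy at M06-2X/def2-TZVP less 1.1 kcal/mol stands for the one at ωB97M-V/def2-TZVP, allowing 0.3 kcal/mol, that span's farthest reach from its median; it is the shift's spread that the margin measures: how near either level comes to the true value is another matter. This step by the rule: -17.2 kcal/mol less 1.1 kcal/mol comes to -18.3 kcal/mol; the value computed at ωB97M-V/def2-TZVP is -18.5 kcal/mol, a gap of 0.2 kcal/mol, inside the margin; taken over unchanged, the value at M06-2X/def2-TZVP would lie 1.3 kcal/mol from the one at ωB97M-V/def2-TZVP.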